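Take the reaction as drawn, `COC(=O)c1ccc(/[C:3]([CH:2]=[CH2:7])=[CH:8]/[CH:4]=[C:1]=O)cc1>>COC(=O)c1ccc([C:3]2=[CH:2][CH2:7][C:1](=O)[CH:4]=[CH:8]2)cc1`, and look at which groups sit on the reacting atoms. What does C1 carry? An oxygen on a double bond, and its carbon neighbour is C4. What is C7? A methylene end, joined to C2, and C2 hangs on C3. And C3 itself? It bears a benzene ring, and that ring carries the methyl ester para to C3.

Now trace the atoms into the product. C1-C7 forms, and that is the new bond. C7 is joined to C1, so a ring closes, and you can count six atoms in it: C1, C4, C8, C3, C2, C7. The drawing shows you more: C2-C7 drops to a single bond, C3-C2 rises to a double bond, C8-C3 drops to a single bond, C4-C8 rises to a double bond, and C1-C4 drops to a single bond. The step drawn here, read from left to right, is a six-electron ring closure of a dienylketene to a cyclohexa-2,4-dienone.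

The saddle point and the minima on both sides were optimised at B3LYP-D3(BJ)/def2-SVP in gas phase, and every other level you meet here is a single point on those geometries. Two questions stand open. How far does the barrier differ from one level to the next? And what about the reaction energy? Before any number, fix the convention: energies are given in electronic energy at B3LYP-D3(BJ)/def2-SVP in the gas phase, unless something else is named, and a barrier is counted from the minimum at the reactant end of the path.

Start with the shifts, and start with the dispersion term: at B3LYP-D3(BJ)/def2-SVP, in electronic energy, the D3(BJ) dispersion term moves the barrier, counted from the minimum at the reactant end of the path, by 0.5 kcal/mol, which counts as about the same. Now take a second functional on the same basis set: in electronic energy in the gas phase, the change from B3LYP-D3(BJ)/def2-SVP to PBE0-D3(BJ)/def2-SVP//B3LYP-D3(BJ)/def2-SVP moves the barrier, counted from the minimum at the reactant end of the path, by 0.8 kcal/mol, which counts as about the same. Keep that functional and change the basis set: in electronic energy in the gas phase, the change from B3LYP-D3(BJ)/def2-SVP to PBE0-D3(BJ)/def2-TZVP//B3LYP-D3(BJ)/def2-SVP moves the barrier, counted from the minimum at the reactant end of the path, by 0.3 kcal/mol, which counts as about the same. Now change both at once: in electronic energy in the gas phase, the change from B3LYP-D3(BJ)/def2-SVP to ωB97M-V/def2-TZVP//B3LYP-D3(BJ)/def2-SVP raises the barrier, counted from the minimum at the reactant end of the path, by 3.9 kcal/mol. One level remains, with its own functional and its own basis set: in electronic energy in the gas phase, the change from B3LYP-D3(BJ)/def2-SVP to ωB97X-D/6-311+G(d,p)//B3LYP-D3(BJ)/def2-SVP raises the barrier, counted from the minimum at the reactant end of the path, by 3.8 kcal/mol.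

And the barriers themselves, level by level? As computed, on the geometries optimised at B3LYP-D3(BJ)/def2-SVP, the saddle point's and those of the minima on both sides, the barrier in electronic energy above the minimum at the reactant end of the path in the gas phase comes to 6.8 kcal/mol at B3LYP-D3(BJ)/def2-SVP, 7.3 kcal/mol at B3LYP/def2-SVP, 5.9 kcal/mol at PBE0-D3(BJ)/def2-SVP, 6.5 kcal/mol at PBE0-D3(BJ)/def2-TZVP, 10.7 kcal/mol at ωB97M-V/def2-TZVP and 10.6 kcal/mol at ωB97X-D/6-311+G(d,p).

Now the energy between the two ends of the path, in the same order of levels. The ring closure comes out with a -28.0 kcal/mol reaction energy in electronic energy between the minima at the two ends of the path at B3LYP-D3(BJ)/def2-SVP in the gas phase. Next in the row stands a -28.0 kcal/mol reaction energy in electronic energy between the minima at the two ends of the path at B3LYP/def2-SVP//B3LYP-D3(BJ)/def2-SVP in the gas phase. Then you read a -32.0 kcal/mol reaction energy in electronic energy between the minima at the two ends of the path at PBE0-D3(BJ)/def2-SVP//B3LYP-D3(BJ)/def2-SVP in the gas phase. After it comes a -30.2 kcal/mol reaction energy in electronic energy between the minima at the two ends of the path at PBE0-D3(BJ)/def2-TZVP//B3LYP-D3(BJ)/def2-SVP in the gas phase. The calculation then has a -28.8 kcal/mol reaction energy in electronic energy between the minima at the two ends of the path at ωB97M-V/def2-TZVP//B3LYP-D3(BJ)/def2-SVP in the gas phase. The row closes with a -29.7 kcal/mol reaction energy in electronic energy between the minima at the two ends of the path at ωB97X-D/6-311+G(d,p)//B3LYP-D3(BJ)/def2-SVP in the gas phase.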